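The cyanomethyl member: `N#CC/[CH:2]=[CH:4]/[CH2:1][B:3](Cl)Cl>>N#CC[C@H:2]([CH:4]=[CH2:1])[B:3](Cl)Cl`. The 4-chlorophenyl member: `Clc1ccc(/[CH:2]=[CH:4]/[CH2:1][B:3](Cl)Cl)cc1>>Clc1ccc([C@H:2]([B:3](Cl)Cl)[CH:4]=[CH2:1])cc1`. The pair shown is made of two reactions of a single class: each time, from left to right as drawn, a 1,3-borotropic shift of an allylboron compound.

Common to both reactions: a boron atom, B3, carrying two chlorines, and a three-carbon chain running C1, C4, C2. Left-hand side of each: B3 stands on the methylene end C1, and C4 and C2 are the two alkene carbons. Right-hand side of each: B3 stands on C2, and C1 and C4 make up a terminal vinyl group. For both reactions, B3-C2 is the new bond and B3-C1 is lost. C1-C4 rises to a double bond, and C4-C2 drops to a single bond.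

Now the one group that differs, the group on C2. In the cyanomethyl member it is a methylene carrying a cyano group. In the 4-chlorophenyl member it is a benzene ring joined through one ring carbon, with a chlorine para to that carbon. On both sides this group is bonded directly to C2, so it stands on an atom whose bonds change. On the left-hand side, three bonds separate C2 from B3; on the right-hand side, C2 holds B3 directly. The cyano group itself and the ring chlorine stand further off.

Both reaction energies are defined alike: the difference between the reactant and the product, each at its lowest located minimum, with the left-hand side subtracted; lower means more negative or less positive, and a lower member is named only where the two differ by more than 1.0 kcal/mol; only the level changes; the reaction energies stay electronic and in the gas phase; the four numbers rest on the structures optimised at B3LYP-D3(BJ)/def2-SVP. For the reaction energy at M06-2X/def2-TZVP the calculation returns 2.2 kcal/mol for the cyanomethyl member and 5.5 kcal/mol for the 4-chlorophenyl member; the two differ by 3.3 kcal/mol, with the cyanomethyl member the lower. The cyanomethyl member has a reaction energy of 2.2 kcal/mol at ωB97M-V/def2-TZVP, the 4-chlorophenyl member one of 4.5 kcal/mol: a difference of 2.3 kcal/mol, and the cyanomethyl member lies lower. Run the 4-chlorophenyl member's reaction forwards and the cyanomethyl member's backwards, on paper: the energy of that exchange is the 4-chlorophenyl member's reaction energy less the cyanomethyl member's. From M06-2X/def2-TZVP to ωB97M-V/def2-TZVP, 0.0 kcal/mol is the shift of the cyanomethyl member's reaction energy and -1.0 kcal/mol that of the 4-chlorophenyl member's; that takes the difference from +3.3 kcal/mol to +2.3 kcal/mol: a change of 1.0 kcal/mol. For this class the count runs over 130 pairs, which draw on 95 reactions: a pair's difference changes by a median of 0.6 kcal/mol, against 0.4 kcal/mol for a reaction energy alone, both as sizes; in eight pairs out of ten the change is 1.0 kcal/mol or less; a lower member can be named at M06-2X/def2-TZVP in 99 pairs: at ωB97M-V/def2-TZVP the same member is lower in 95, the other in none, and the call is too close in 4; the pairs counted for the class include this pair. On a further pair from this class, the difference at M06-2X/def2-TZVP is kept as the estimate at ωB97M-V/def2-TZVP, with 1.0 kcal/mol either way covering eight cases out of ten; in 95 of the 99 ranked pairs the lower member stays the same; single reaction energies are shifted no more than differences in this class: 0.4 kcal/mol against 0.6 kcal/mol in the median; the counts compare one setting with the other and give no verdict on either level. The rule, applied to this pair, misses by 1.0 kcal/mol, within the 1.0 kcal/mol allowed; the cyanomethyl member stays the lower member, at M06-2X/def2-TZVP and at ωB97M-V/def2-TZVP.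

How often such an estimate holds was counted on some computed cases of the class; for further cases it may hold less often.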